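In the sulfide `COC[S:5]C`, the sulfur S5 carries a methyl group on one side and a methoxymethyl group on the other. The peracid `[O:9]=[C:2]([O:7][OH:6])c1cc(F)cc(F)c1` has its peroxy group on the carbonyl carbon C2, with H6 on the outer oxygen O6, and its aromatic ring carries two fluorine atoms. The reaction as drawn is `COC[S:5]C.Fc1cc(F)cc([C:2](=[O:9])[O:7][OH:6])c1>>COC[S@:5](C)=[O:6].Fc1cc(F)cc([C:2]([OH:9])=[O:7])c1`.

The step drawn here, read from left to right, is an oxidation of a sulfide or thiophene at sulfur by a peracid.

Two bonds form and two break: S5-O6 and H6-O9 form, while O6-H6 and O6-O7 break. C2-O9 drops to a single bond, and O7-C2 rises to a double bond.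

One would expect the lone pair on S5 to attack O6 in one cyclic arrangement. The forecaster reasoned that the moving hydrogen would keep charge from building up. The forecaster assumed that the weak oxygen-oxygen bond would ease the step. It thought that the two fluorine atoms would make O6 more electrophilic and lower the barrier. It argued that the ether oxygen would weaken the sulfur as a nucleophile and raise the barrier a little. The forecaster concluded that these two effects would nearly cancel. The forecaster reasoned that trading a weak oxygen-oxygen bond for a strong sulfur-oxygen bond should make the step strongly downhill.

Now for the energies. Barriers are counted from the separated molecules; unless something else is named they are given in electronic energy, in the gas phase, at ωB97M-V/def2-TZVP//B3LYP-D3(BJ)/def2-SVP. The calculation gives a 14.7 kcal/mol barrier in electronic energy above the separated molecules at ωB97M-V/def2-TZVP//B3LYP-D3(BJ)/def2-SVP in the gas phase. On the height of the climb: the blind forecast of 12.0 kcal/mol for the barrier in electronic energy above the separated molecules at ωB97M-V/def2-TZVP//B3LYP-D3(BJ)/def2-SVP in the gas phase lies 2.7 kcal/mol under the calculated value.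

Zero-point energy is the vibrational energy that a molecule keeps even in its lowest state. That correction leaves a 14.4 kcal/mol barrier in electronic energy with zero-point energy above the separated molecules at ωB97M-V/def2-TZVP//B3LYP-D3(BJ)/def2-SVP in the gas phase. Enthalpy comes next, with a 14.6 kcal/mol barrier in enthalpy above the separated molecules at ωB97M-V/def2-TZVP//B3LYP-D3(BJ)/def2-SVP in the gas phase. The step to free energy brings a 24.9 kcal/mol barrier in free energy (harmonic, 1 atm) above the separated molecules at ωB97M-V/def2-TZVP//B3LYP-D3(BJ)/def2-SVP in the gas phase. Treating the low modes after Grimme gives a 27.2 kcal/mol barrier in free energy (low modes after Grimme, 1 atm) above the separated molecules at ωB97M-V/def2-TZVP//B3LYP-D3(BJ)/def2-SVP in the gas phase. A change of standard state leaves a 23.0 kcal/mol barrier in free energy (harmonic, 1 M) above the separated molecules at ωB97M-V/def2-TZVP//B3LYP-D3(BJ)/def2-SVP in the gas phase. Beside it stands a 25.3 kcal/mol barrier in free energy (low modes after Grimme, 1 M) above the separated molecules at ωB97M-V/def2-TZVP//B3LYP-D3(BJ)/def2-SVP in the gas phase.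

The same geometries can also go through other levels, and with the saddle point and the minima on both sides kept as optimised at B3LYP-D3(BJ)/def2-SVP, the barrier in electronic energy above the separated molecules in the gas phase comes to 3.3 kcal/mol at B3LYP-D3(BJ)/def2-SVP, 3.3 kcal/mol at B3LYP-D3(BJ)/6-31G(d), 8.7 kcal/mol at PBE0-D3(BJ)/def2-TZVP and 14.7 kcal/mol at ωB97M-V/def2-TZVP. Set against B3LYP-D3(BJ)/def2-SVP, B3LYP-D3(BJ)/6-31G(d)//B3LYP-D3(BJ)/def2-SVP moves the barrier, counted from the separated molecules, by 0.1 kcal/mol, which counts as about the same, both in electronic energy in the gas phase. Next in line, set against B3LYP-D3(BJ)/def2-SVP, PBE0-D3(BJ)/def2-TZVP//B3LYP-D3(BJ)/def2-SVP raises the barrier, counted from the separated molecules, by 5.4 kcal/mol, both in electronic energy in the gas phase.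

Solvent models come last, one medium at a time. Going from the gas phase to a conductor-like polarizable continuum model of acetonitrile at B3LYP-D3(BJ)/def2-SVP, in electronic energy, lowers the barrier, counted from the separated molecules, by 1.4 kcal/mol, while going from the gas phase to the SMD (solvation model based on density) continuum model of acetonitrile at B3LYP-D3(BJ)/def2-SVP, in electronic energy, moves the barrier, counted from the separated molecules, by 0.2 kcal/mol, which counts as about the same. Going from the gas phase to a conductor-like polarizable continuum model of toluene at B3LYP-D3(BJ)/def2-SVP, in electronic energy, moves the barrier, counted from the separated molecules, by 0.6 kcal/mol, which counts as about the same, while going from the gas phase to the SMD (solvation model based on density) continuum model of toluene at B3LYP-D3(BJ)/def2-SVP, in electronic energy, moves the barrier, counted from the separated molecules, by 0.4 kcal/mol, which counts as about the same.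

The step leads to a reaction energy in electronic energy between the separate, relaxed molecules of the two sides at ωB97M-V/def2-TZVP//B3LYP-D3(BJ)/def2-SVP in the gas phase that comes to -42.6 kcal/mol. The blind forecast of -57.0 kcal/mol for the reaction energy in electronic energy between the separate, relaxed molecules of the two sides at ωB97M-V/def2-TZVP//B3LYP-D3(BJ)/def2-SVP in the gas phase lies 14.4 kcal/mol under the calculated value. The path closes on a reaction energy in electronic energy between the minima at the two ends of the path at ωB97M-V/def2-TZVP//B3LYP-D3(BJ)/def2-SVP in the gas phase that comes to -51.3 kcal/mol. The geometry's own level shows a reaction energy in electronic energy between the minima at the two ends of the path at B3LYP-D3(BJ)/def2-SVP in the gas phase that comes to -40.2 kcal/mol.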